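`CS/[CH:6]=[CH:7]/[CH:3]=[CH2:4].Fc1cccc([CH:5]=[O:2])c1`

What sits on the reacting atoms? A methylthio group stands on C6, one end of the four-carbon chain C6, C7, C3, C4, and the other end, C4, is a methylene end. The aldehyde carbon C5 carries a benzene ring with fluorine meta to it, and it is double-bonded to O2. The reaction as drawn is `CS/[CH:6]=[CH:7]/[CH:3]=[CH2:4].Fc1cccc([CH:5]=[O:2])c1>>CS[C@H:6]1[CH:7]=[CH:3][CH2:4][C@H:5](c2cccc(F)c2)[O:2]1`.

The step drawn here, read from left to right, is a hetero-Diels-Alder reaction of a diene with a heterodienophile.

What changes? Two bonds form, C4-C5 and C6-O2. C5-O2 drops to a single bond, C4-C3 and C7-C6 drop to single bonds, and C3-C7 rises to a double bond. The product is a six-membered ring holding one oxygen. The path is the exo one, and the reacting atoms form a ring of six at the transition state.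

How high should the climb be? The forecaster reasoned that the methylthio group would lift the diene's filled frontier orbital. It reasoned that the fluorine would make the carbonyl more electrophilic. The forecaster expected a barrier above that of a comparable all-carbon pair, since the new carbon-oxygen bond should be weaker and the carbonyl pi bond should be strong.

And the energy of the whole step? The forecaster reasoned that two pi bonds would be traded for two sigma bonds. It expected a release of energy smaller than in all-carbon cases. Lost conjugation in the diene and the aryl carbonyl should cost something as well.

Now to the climb itself. The setting, unless another is named: electronic energy, ωB97M-V/def2-TZVP//B3LYP-D3(BJ)/def2-SVP, the gas phase, with a barrier measured from the separated molecules. The saddle point has a barrier of 22.1 kcal/mol above the separated molecules, in electronic energy at ωB97M-V/def2-TZVP//B3LYP-D3(BJ)/def2-SVP in the gas phase. The blind forecast of 22.0 kcal/mol for the barrier in electronic energy above the separated molecules at ωB97M-V/def2-TZVP//B3LYP-D3(BJ)/def2-SVP in the gas phase turned out 0.1 kcal/mol too low, which counts as a hit.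

Which kind of energy is meant? The zero-point energy comes next, with a barrier of 24.0 kcal/mol above the separated molecules, in electronic energy with zero-point energy at ωB97M-V/def2-TZVP//B3LYP-D3(BJ)/def2-SVP in the gas phase. Next in line is enthalpy, with a barrier of 23.0 kcal/mol above the separated molecules, in enthalpy at ωB97M-V/def2-TZVP//B3LYP-D3(BJ)/def2-SVP in the gas phase. The free energy of activation is the difference in free energy between the saddle point and the starting molecules, the quantity that governs the rate of a step. The climb then comes out as a barrier of 37.8 kcal/mol above the separated molecules, in free energy (harmonic, 1 atm) at ωB97M-V/def2-TZVP//B3LYP-D3(BJ)/def2-SVP in the gas phase. The treatment of the low modes brings a barrier of 38.7 kcal/mol above the separated molecules, in free energy (low modes after Grimme, 1 atm) at ωB97M-V/def2-TZVP//B3LYP-D3(BJ)/def2-SVP in the gas phase. The change of standard state brings a barrier of 35.9 kcal/mol above the separated molecules, in free energy (harmonic, 1 M) at ωB97M-V/def2-TZVP//B3LYP-D3(BJ)/def2-SVP in the gas phase. Both changes at once bring a barrier of 36.8 kcal/mol above the separated molecules, in free energy (low modes after Grimme, 1 M) at ωB97M-V/def2-TZVP//B3LYP-D3(BJ)/def2-SVP in the gas phase.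

Where does the count start? The two partners can also begin as a complex. From there the calculation has a barrier of 27.8 kcal/mol above the complex of the two partners, in electronic energy at ωB97M-V/def2-TZVP//B3LYP-D3(BJ)/def2-SVP in the gas phase. The free-energy counterpart is a barrier of 30.8 kcal/mol above the complex of the two partners, in free energy (harmonic, 1 M) at ωB97M-V/def2-TZVP//B3LYP-D3(BJ)/def2-SVP in the gas phase. Counted from the complex of the two partners the barrier in electronic energy at B3LYP-D3(BJ)/def2-SVP in the gas phase is 8.1 kcal/mol higher than counted from the separated molecules. The depth of the complex is no sharp number here: in a double-zeta basis close partners borrow each other's basis functions, and that lowers both the complex and the transition state by a few kcal/mol against the separated molecules.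

Where does the step lead? The two sides stand apart by a reaction energy of -27.4 kcal/mol between the separate, relaxed molecules of the two sides, in electronic energy at ωB97M-V/def2-TZVP//B3LYP-D3(BJ)/def2-SVP in the gas phase. The blind forecast of -14.0 kcal/mol for the reaction energy in electronic energy between the separate, relaxed molecules of the two sides at ωB97M-V/def2-TZVP//B3LYP-D3(BJ)/def2-SVP in the gas phase turned out 13.4 kcal/mol too high. The path's ends show a reaction energy of -18.2 kcal/mol between the minima at the two ends of the path, in electronic energy at ωB97M-V/def2-TZVP//B3LYP-D3(BJ)/def2-SVP in the gas phase. The same minima show a reaction energy of -13.7 kcal/mol between the minima at the two ends of the path, in electronic energy at B3LYP-D3(BJ)/def2-SVP in the gas phase.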